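The forecaster could see the structures, the bonds that change, the level and the medium, and it could see no number from the calculation. The step as drawn: `C[c:5]1c(=O)o[cH:1][cH:2][cH:8]1.c1csc([C:3]#[CH:4])c1>>C[C@:5]12C(=O)O[C@H:1]([CH:2]=[CH:8]1)[CH:4]=[C:3]2c1cccs1`. As drawn, from left to right, this step is a Diels-Alder reaction of a 2-pyrone with an alkyne. Partner A is `C[c:5]1[cH:8][cH:2][cH:1]oc1=O`, which bears C1, C2, C5 and C8, and partner B is `[CH:4]#[C:3]c1cccs1`, which bears C3 and C4.

Reading the drawing: two bonds form, C5-C3 and C1-C4. C5 carries the methyl group and is bonded to the carbonyl carbon. C1 is bonded to the ring oxygen and carries a hydrogen. C3 bears the thiophene ring, and C4 is the terminal alkyne carbon. One convention for these notes: by bond order is meant the Wiberg bond order in the IAO basis, by charge the IAO charge, at B3LYP-D3(BJ)/def2-SVP.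

The forecaster reasoned that the two forming bonds would develop unevenly. It reasoned that C5 and C3 would be the substituted and more electron-rich ends of their partners, probably a mistake for the alkyne, whose more electron-rich end should be the terminal C4. It thought that C1 would reach for C4, the more exposed end of the alkyne. The forecaster argued, probably mistakenly, that the thiophene would push electron density toward C3, and that this would leave C4 the more electrophilic end; a donor ring instead enriches the far carbon, C4, and makes that the nucleophilic end. It expected C1-C4 to be clearly shorter and more advanced at the transition state, with C5-C3 lagging behind. The forecaster reasoned that its forming distances would place the structure midway between the separated partners and the product. It concluded that the transition state would be central. The forecaster reasoned that the alkyne would have to bend at both carbons. It expected a barrier above that of a simple diene and alkene pair. It thought that the lactone and the conjugating thiophene would keep the barrier from being prohibitive.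

Now the geometry. The saddle point in the calculation has a single imaginary frequency of 488i cm-1. Take the bond at the methyl-bearing carbon: the optimised structure has a C5-C3 distance of 2.82 Å at the transition state. The forecast of 2.48 Å for C5-C3 is 0.34 Å shorter than the calculated value. For the other forming bond the structure has a C1-C4 distance of 1.93 Å. The forecast of 2.22 Å for C1-C4 is 0.29 Å longer than the calculated value. For scale, the path ends with a C5-C3 distance of 1.55 Å at the product end of the path and a C1-C4 distance of 1.51 Å.

How far have the new bonds come? The transition state carries a bond order of 0.14 for C5-C3 at the transition state and a bond order of 0.50 for C1-C4. Inside partner A the ring has a bond order of 1.43 for C8-C2, a bond order of 1.44 for C5-C8 and a bond order of 1.28 for C2-C1. The alkyne of partner B has a bond order of 2.32 for C3-C4. As for progress, C5-C3 has covered 15% of the way to its product bond order, and C1-C4 has covered 50% of the way to its product bond order. The two forming bonds have made 32% of their change in bond order on average. The structure carries a synchronicity of 0.45 at the transition state. The blind forecast that the transition state would be central does not hold: the transition state is early. In the motion across the saddle point, C5-C3 makes up 8% of the stretching of the two forming bonds in the imaginary mode, and C1-C4 makes up 92% of the stretching of the two forming bonds in the imaginary mode. Along the path the bonds change in one stage. Along the path C1-C4 changes before C5-C3.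

Now the energy. Energies are given in electronic energy at ωB97M-V/def2-TZVP//B3LYP-D3(BJ)/def2-SVP in the gas phase, unless something else is named, and a barrier is counted from the separated molecules. For the whole step, the calculation has a reaction energy in electronic energy between the separate, relaxed molecules of the two sides at ωB97M-V/def2-TZVP//B3LYP-D3(BJ)/def2-SVP in the gas phase that comes to -36.4 kcal/mol. Among the frontier orbitals, the gap from the HOMO of partner B to the LUMO of partner A at B3LYP-D3(BJ)/def2-SVP, 4.6 eV, is smaller than the gap from the HOMO of partner A to the LUMO of partner B at B3LYP-D3(BJ)/def2-SVP, 5.2 eV. The cost of reaching the saddle point starts with the partners' distortion: the electronic distortion energy of partner B at B3LYP-D3(BJ)/def2-SVP in the gas phase, 10.6 kcal/mol, is smaller than that of partner A, 19.2 kcal/mol. The 19.2 kcal/mol of electronic energy to distort partner A, the 10.6 kcal/mol of electronic energy to distort partner B and the electronic interaction energy of -15.7 kcal/mol between them add up to the barrier of 14.1 kcal/mol in electronic energy above the separated molecules at B3LYP-D3(BJ)/def2-SVP in the gas phase. From the separated molecules to the saddle point, the calculation gives a 22.1 kcal/mol barrier in electronic energy above the separated molecules at ωB97M-V/def2-TZVP//B3LYP-D3(BJ)/def2-SVP in the gas phase. The blind forecast of 27.5 kcal/mol for the barrier in electronic energy above the separated molecules at ωB97M-V/def2-TZVP//B3LYP-D3(BJ)/def2-SVP in the gas phase lies 5.4 kcal/mol over the calculated value.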